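What can be read off the drawing before any number is asked for? The reactant is `[H]/N=[CH:7]/[NH:5][C:4](C)=[C:3](C)C`. N5 carries one hydrogen and sits between two carbons: C7, which bears a hydrogen and is doubly bonded to an imine nitrogen, and C4, which bears a methyl group. C4 is doubly bonded to C3, and C3 bears two methyl groups. The product is `[H]/N=[CH:7]/[C:3](C)(C)/[C:4](C)=[N:5]\[H]`. There C7 is attached to C3, which has four carbon neighbours, and N5 keeps its hydrogen.

Which bonds must change? C3-C7 forms. N5-C7 breaks. N5-C4 rises to a double bond, and C4-C3 drops to a single bond. The atoms C3, C4, N5 and C7 make up a ring of four atoms at the transition state.

What would one expect from that alone? The forecaster reasoned that a carbon group migrating across three atoms through a four-membered arrangement should meet a high barrier. It reasoned that the lone pair on N5 should push electron density toward C3, and that the departing fragment could carry positive charge supported by its own imine nitrogen. The forecaster concluded that the bond to nitrogen would loosen first and that the new carbon-carbon bond would close afterwards. The forecaster judged reactant and product to be of similar stability, so it expected a transition state midway along the path. The forecaster thought that the polar character would belong to one continuous crossing, so it expected no intermediate.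

Two conventions have to be fixed before any of this is tested. On the energies, unless something else is named, an energy here is an electronic energy at B3LYP-D3(BJ)/def2-SVP in the gas phase, and a barrier is counted from the minimum at the reactant end of the path. On the bonds, bond orders are Wiberg bond orders in the IAO basis.

Where do C7 and its two partners stand near the reactant end? The calculation gives this answer: 24% into the stretch of the path in which the bonds change, the electronic energy at B3LYP-D3(BJ)/def2-SVP in the gas phase stands at 51.2 kcal/mol above the minimum at the reactant end of the path; C3-C7 is 2.42 Å long (bond order 0.06), N5-C7 is 1.53 Å long (0.92).

The next thing to know is the top of the path. Where does it lie? The calculation finds that the transition state lies at 53% of the stretch of the path in which the bonds change. On its position: the blind forecast that the transition state would be central holds: judged by how far the bond changes have come, the transition state is central.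

How high is it? The calculation gives a barrier of 79.8 kcal/mol in electronic energy above the minimum at the reactant end of the path at B3LYP-D3(BJ)/def2-SVP in the gas phase. A second functional on the same geometry gives a barrier of 77.7 kcal/mol in electronic energy above the minimum at the reactant end of the path at ωB97M-V/def2-TZVP//B3LYP-D3(BJ)/def2-SVP in the gas phase. On the height: the blind forecast of 40.0 kcal/mol for the barrier in electronic energy above the minimum at the reactant end of the path at B3LYP-D3(BJ)/def2-SVP in the gas phase came out 39.8 kcal/mol too low.

How do the two bonds to C7 compare at that top? According to the calculation, at the transition state, C3-C7 is less advanced than N5-C7. For the path as a whole the calculation finds that N5-C7 reaches half of its change at 44% of the stretch of the path in which the bonds change, and that C3-C7 reaches half of its change at 68% of that stretch. On the sequence: the blind forecast that N5-C7 would change before C3-C7 along the path holds: along the path N5-C7 changes before C3-C7.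

Does the path pause anywhere between the two changes? On its shape: the forecast that the path would run in one stage holds: along the path the bonds change in one stage.

What remains is to look at C7 near the product end, where its distance to C3 and its distance to N5 are the things to check. The calculation finds that 98% into the stretch of the path in which the bonds change, the electronic energy at B3LYP-D3(BJ)/def2-SVP in the gas phase stands at 32.2 kcal/mol above the minimum at the reactant end of the path; C3-C7 is 1.65 Å long (bond order 0.88), N5-C7 is 2.51 Å long (0.04).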